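`C[N-:5][N+:8]#[C:7]C(F)(F)F.C/[CH:3]=[CH:4]/CO>>C[N:5]1[N:8]=[C:7](C(F)(F)F)[C@H:3](C)[C@H:4]1CO`

`C[N-:5][N+:8]#[C:7]C(F)(F)F.C/[CH:3]=[CH:4]/C>>C[N:5]1[N:8]=[C:7](C(F)(F)F)[C@@H:3](C)[C@@H:4]1C`

The two reactions shown share their class: either one, taken from left to right as drawn, is a 1,3-dipolar cycloaddition of a nitrile imine to an alkene.

Notes to self. What stays the same in both: the left-hand side holds the same nitrile imine, with a methyl group and a formal negative charge on N5, a formal positive charge on N8, a triple bond C7-N8 and a trifluoromethyl group on C7. Its partner in each case is an alkene with the double bond C3-C4 and a methyl group on C3. The right-hand side of each is one molecule, a five-membered ring of N5, N8, C7, C3 and C4. Two bonds are new there: C7-C3 and N5-C4. No connection between atoms is lost. C3-C4 drops to a single bond, C7-N8 is drawn as a double bond on that side, and the formal charges on N5 and N8 are gone. The one changed group is the one on C4: the hydroxymethyl member has a hydroxymethyl group there, the methyl member a methyl group. On each side it sits directly on C4, an atom whose bonds change: an alkene carbon on the left, on the right a ring carbon bonded to N5. The oxygen of the hydroxymethyl group stands one carbon away from C4.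

A difference of 1.0 kcal/mol or less is too close to call; above that, the lower reaction energy is the more negative or less positive one; in the solvent model no structure is relaxed again: reactants and products stand as optimised in the gas phase; the level B3LYP-D3(BJ)/def2-SVP and electronic energy are common to the four reaction energies; either member's reaction energy is a difference between the separate, relaxed molecules of the two sides: right-hand side less left-hand side.

The hydroxymethyl member's reaction energy in the gas phase amounts to -73.9 kcal/mol, the methyl member's to -71.1 kcal/mol, so that the hydroxymethyl member lies 2.8 kcal/mol lower.

In a conductor-like polarizable continuum model of acetonitrile the hydroxymethyl member shows a reaction energy of -72.8 kcal/mol, the methyl member one of -71.0 kcal/mol: a difference of 1.8 kcal/mol, and the hydroxymethyl member lies lower.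

Run the methyl member's reaction forwards and the hydroxymethyl member's backwards, on paper: the energy of that exchange is the methyl member's reaction energy less the hydroxymethyl member's.

The hydroxymethyl member's reaction energy shifts by +1.1 kcal/mol between the gas phase and the conductor-like model of acetonitrile; the methyl member's shifts by +0.1 kcal/mol; the difference reads +2.8 kcal/mol in the gas phase and +1.8 kcal/mol in the conductor-like model of acetonitrile and so changes by 1.0 kcal/mol.

The count for this class covers 149 pairs built from 178 reactions: 0.8 kcal/mol is the median size of a difference's change, 1.1 kcal/mol that of a reaction energy's shift; in eight pairs out of ten the change is 1.2 kcal/mol or less; a lower member can be named in the gas phase in 101 pairs: in the conductor-like model of acetonitrile the same member is lower in 87, the other in none, and the call is too close in 14; this pair was itself counted.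

On a further pair from this class, estimate the difference in the conductor-like model of acetonitrile by the one in the gas phase; eight times out of ten the two lie within 1.2 kcal/mol; the ranking is kept in 87 of 101 ranked pairs; for a single reaction energy the median shift is 1.1 kcal/mol, above the difference's 0.8 kcal/mol yet under two times that; the 1.2 kcal/mol reflects how the differences scatter, not how accurate the continuum model is.

Held against that rule, this pair's difference changes by 1.0 kcal/mol, within the rule's 1.2 kcal/mol; in the gas phase as in the conductor-like model of acetonitrile, the lower reaction energy belongs to the hydroxymethyl member.

How often such an estimate holds was counted on some computed cases of the class; for further cases it may hold less often.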